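We begin at the reactant end of the path, with the whole step written on the board: `C[N+:9]([B-:2](F)(F)[CH2:1][C:5](c1cccc(Cl)c1)=[CH2:6])=[CH2:3]>>C[N:9]([B:2](F)F)[CH2:3][CH2:6][C:5](c1cccc(Cl)c1)=[CH2:1]`. The step drawn here, read from left to right, is a transfer of the allyl group from boron to the imine carbon within the adduct of an allylborane with an imine, over a ring of six, giving an aminoborane.

Let us walk round the left-hand structure. B2 carries two fluorines, and it is bonded to N9 and to the methylene carbon C1. As drawn, B2 bears a formal minus charge and N9 a formal plus charge. N9 also holds a methyl group, and it is double bonded to the methylene carbon C3. From C1 we step to C5, which carries the chlorinated benzene ring and is double bonded to the terminal methylene C6. Now we name the atoms in sequence: C3, N9, B2, C1, C5, C6. That makes six atoms, with C3 and C6 at the two ends of the chain.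

On the right-hand side, C6-C3 forms and C1-B2 breaks. C5-C1 rises to a double bond, C6-C5 drops to a single bond, and N9-C3 drops to a single bond. B2-N9 is drawn as a single bond on both sides, and the formal charges are gone. The chain now runs from N9 through C3 and C6 to C5, with C1 as its terminal methylene.

The drawing tells us which bonds change, and it leaves the energies open. One line on our energies: the setting, unless another is named: electronic energy, B3LYP-D3(BJ)/def2-SVP, the gas phase, with a barrier measured from the minimum at the reactant end of the path. One line on our bonds as well: by bond order is meant the Wiberg bond order in the IAO basis, by charge the IAO charge.

Where on the path does the transition state lie? The transition state comes at 37% of the stretch of the path in which the bonds change. How high is it? The climb comes out as a barrier of 3.7 kcal/mol in electronic energy above the minimum at the reactant end of the path at B3LYP-D3(BJ)/def2-SVP in the gas phase. Right beside it stands a barrier of 7.1 kcal/mol in electronic energy above the minimum at the reactant end of the path at ωB97M-V/def2-TZVP//B3LYP-D3(BJ)/def2-SVP in the gas phase. At the saddle point the reacting atoms form a ring of six atoms, and the calculation has them in a chair.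

Which bond has come further at the transition state, C6-C3 or C1-B2? At the transition state, C6-C3 is further along than C1-B2. Do these two bonds change together, or one after the other? Along the path C6-C3 changes before C1-B2. C6-C3 is half changed at 42% of the stretch of the path in which the bonds change, and C1-B2 is half changed at 59% of that stretch. Along the path the bonds change in one stage.

We keep our eyes on C3 and C6, and on C1 and B2. The point at 49% of the stretch of the path in which the bonds change has an electronic energy at B3LYP-D3(BJ)/def2-SVP in the gas phase of 1.7 kcal/mol above the minimum at the reactant end of the path, with 1.91 Å for C6-C3 (bond order 0.64), 1.84 Å for C1-B2 (0.54). Further along, we read the same four atoms again. The point at 100% of that stretch has an energy of -18.5 kcal/mol, with 1.56 Å for C6-C3 (bond order 0.96), 2.53 Å for C1-B2 (0.08). The path goes on beyond the point at 100% of that stretch: the energy there is still 4.9 kcal/mol above the minimum at the product end of the path. The calculation gives a reaction energy of -23.4 kcal/mol in electronic energy between the minima at the two ends of the path at B3LYP-D3(BJ)/def2-SVP in the gas phase.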